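Note to self on one silyl step. The forecaster could see the structures, the bonds that change, the level, the medium and what was asked. It could see no number from the calculation, so I keep to that order here and start from the drawing.

The step as drawn: `C[C:4](=[O:5])/[CH:6]=[CH:1]\[O:8][SiH2:2]c1ccccn1>>C/[C:4]([O:5][SiH2:2]c1ccccn1)=[CH:6]/[CH:1]=[O:8]`. As drawn, from left to right, this step is a 1,5-shift of a silyl group between the two oxygens of a silyl enol ether of a 1,3-dicarbonyl compound.

Reading the left side, C1 carries O8 and is double-bonded to C6. C6 is joined to C4, the carbonyl carbon, which bears O5 and a methyl group. O8 carries the silicon, and the silicon also bears two hydrogens and a pyridyl ring. On the right side the silicon sits on O5 and C1 has become an aldehyde carbon. So O5-Si2 forms and O8-Si2 breaks. C4-C6 and C1-O8 each rise to a double bond, while O5-C4 and C6-C1 each drop to a single bond.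

Now the forecast. The forecaster reasoned that the drawn geometry of the enol ether places O5 and O8 on the same side. The forecaster pictured the silicon sliding between the two oxygens with no rotation needed and with the double bonds shifting in concert. The forecaster judged a methyl ketone enol and an aldehyde enol to be nearly degenerate ends. The transition state should then be central, with silicon roughly equidistant from both oxygens. Both silicon-oxygen distances should be stretched there relative to a normal bond. The forecaster expected O8-Si2 to be slightly shorter than O5-Si2 at that point, since the ketone oxygen should be marginally less nucleophilic than the enolate-like oxygen. The forecaster thought that silicon tolerates hypervalent transition states well and that the cyclic arrangement is preorganized. The barrier should therefore stay below that of an intermolecular transfer.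

On to the calculation, beginning with the two silicon-oxygen bonds at the ends of the path. The path starts with O8-Si2 measuring 1.72 Å at the reactant end of the path and ends with O5-Si2 measuring 1.72 Å at the product end of the path.

Moving to the saddle point, the optimised structure has O5-Si2 measuring 1.92 Å at the transition state. The forecast of 1.95 Å for O5-Si2 was 0.03 Å too long, which counts as a hit. The other bond of the pair shows O8-Si2 measuring 1.92 Å. The forecast of 1.90 Å for O8-Si2 was 0.02 Å too short, which counts as a hit.

How far have the bonds come at that point? Charges are IAO charges and bond orders are Wiberg bond orders in the IAO basis, at B3LYP-D3(BJ)/def2-SVP. The saddle point carries a bond order of 0.46 for O5-Si2 at the transition state and a bond order of 0.46 for O8-Si2. Along the carbon chain stand a bond order of 1.33 for C4-C6 and a bond order of 1.40 for C6-C1. The two carbon-oxygen bonds show a bond order of 1.43 for C1-O8 and a bond order of 1.41 for O5-C4. Turning those orders into progress, O5-Si2 stands at 61% of its change in bond order, and O8-Si2 stands at 38% of its change in bond order. The structure has a synchronicity of 0.77 at the transition state. On average the two forming and breaking bonds stand at 50% of their change in bond order at the transition state. The blind forecast that the transition state would be central holds: the transition state is central.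

That leaves the energies. What follows is free energy (harmonic, 1 M) at M06-2X/def2-TZVP on geometries from B3LYP-D3(BJ)/def2-SVP in the gas phase wherever nothing else is named, with each barrier counted from the reactant at its lowest located minimum. For the overall step the calculation reports a reaction energy in free energy (harmonic, 1 M) between the separate, relaxed molecules of the two sides at M06-2X/def2-TZVP//B3LYP-D3(BJ)/def2-SVP in the gas phase that comes to 1.0 kcal/mol. The climb to the saddle point comes out as an 8.3 kcal/mol barrier in free energy (harmonic, 1 M) above the reactant at its lowest located minimum at M06-2X/def2-TZVP//B3LYP-D3(BJ)/def2-SVP in the gas phase. The blind forecast of 22.0 kcal/mol for the barrier in free energy (harmonic, 1 M) above the reactant at its lowest located minimum at M06-2X/def2-TZVP//B3LYP-D3(BJ)/def2-SVP in the gas phase was 13.7 kcal/mol too high.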